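`O=C(c1cccc([C:5]#[N+:2][S-:1])c1)C(F)(F)F.Br[C:3]#[CH:8]`

Start with what sits on the reacting atoms. C5 carries an aryl ring with a trifluoroacetyl group in the meta position, and C5 is bonded to N2, which is bonded to S1. In the partner, C3 bears bromine and C8 bears hydrogen. The step as drawn: `O=C(c1cccc([C:5]#[N+:2][S-:1])c1)C(F)(F)F.Br[C:3]#[CH:8]>>O=C(c1cccc(-[c:5]2[n:2][s:1][c:3](Br)[cH:8]2)c1)C(F)(F)F`.

The step drawn here, read from left to right, is a 1,3-dipolar cycloaddition of a nitrile sulfide to an alkyne.

C5-C8 and S1-C3 are the two new bonds. The product holds a five-membered ring. Bromine stays on C3, next to S1.

From the structures one would expect an exothermic step, with a reactive dipole consumed and two new sigma bonds paying for the lost pi bonding. The forecaster judged nitrile sulfides to be sluggish dipoles and terminal alkynes to be modest dipolarophiles. The forecaster expected a late transition state with real distortion of both partners. It reasoned that the bromine on C3 would polarize the alkyne and ease the approach of the sulfur end. The forecaster expected only a small rise in the barrier from the trifluoroacetyl group across the meta ring.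

Before any energy, the convention: the level is ωB97M-V/def2-TZVP//B3LYP-D3(BJ)/def2-SVP in the gas phase and the energies are given in electronic energy, unless something else is named; a barrier is counted from the separated molecules. The calculation finds a barrier of 11.5 kcal/mol in electronic energy above the separated molecules at ωB97M-V/def2-TZVP//B3LYP-D3(BJ)/def2-SVP in the gas phase. On the height of this climb, the blind forecast of 16.0 kcal/mol for the barrier in electronic energy above the separated molecules at ωB97M-V/def2-TZVP//B3LYP-D3(BJ)/def2-SVP in the gas phase was 4.5 kcal/mol too high.

Now the kinds of energy, one at a time. Adding zero-point energy gives a barrier of 11.8 kcal/mol in electronic energy with zero-point energy above the separated molecules at ωB97M-V/def2-TZVP//B3LYP-D3(BJ)/def2-SVP in the gas phase. The enthalpy of activation is the heat content of the saddle point minus that of the reactants, with zero-point and thermal energy included. Here the climb comes to a barrier of 11.6 kcal/mol in enthalpy above the separated molecules at ωB97M-V/def2-TZVP//B3LYP-D3(BJ)/def2-SVP in the gas phase. Next comes a barrier of 22.7 kcal/mol in free energy (harmonic, 1 atm) above the separated molecules at ωB97M-V/def2-TZVP//B3LYP-D3(BJ)/def2-SVP in the gas phase. The treatment of the low modes gives a barrier of 23.6 kcal/mol in free energy (low modes after Grimme, 1 atm) above the separated molecules at ωB97M-V/def2-TZVP//B3LYP-D3(BJ)/def2-SVP in the gas phase. With the other standard state, the harmonic treatment gives a barrier of 20.8 kcal/mol in free energy (harmonic, 1 M) above the separated molecules at ωB97M-V/def2-TZVP//B3LYP-D3(BJ)/def2-SVP in the gas phase. The low-mode treatment there gives a barrier of 21.7 kcal/mol in free energy (low modes after Grimme, 1 M) above the separated molecules at ωB97M-V/def2-TZVP//B3LYP-D3(BJ)/def2-SVP in the gas phase.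

Then the starting point: the partners meet in a complex at the reactant end of the path. From there the climb comes to a barrier of 15.7 kcal/mol in electronic energy above the complex of the two partners at ωB97M-V/def2-TZVP//B3LYP-D3(BJ)/def2-SVP in the gas phase. That minimum is also the zero of a barrier of 16.8 kcal/mol in free energy (low modes after Grimme, 1 M) above the complex of the two partners at ωB97M-V/def2-TZVP//B3LYP-D3(BJ)/def2-SVP in the gas phase.

How far apart do the two zeros lie? Counted from the complex of the two partners the barrier in electronic energy at B3LYP-D3(BJ)/def2-SVP in the gas phase is 6.4 kcal/mol higher than counted from the separated molecules. One caution: in a basis of this size each partner borrows the other's basis functions once the two are close, which lowers the complex and the transition state by a few kcal/mol against the separated molecules (basis-set superposition).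

Now where the step leads. The step has a reaction energy of -93.0 kcal/mol in electronic energy between the separate, relaxed molecules of the two sides at ωB97M-V/def2-TZVP//B3LYP-D3(BJ)/def2-SVP in the gas phase. The blind forecast of -62.0 kcal/mol for the reaction energy in electronic energy between the separate, relaxed molecules of the two sides at ωB97M-V/def2-TZVP//B3LYP-D3(BJ)/def2-SVP in the gas phase was 31.0 kcal/mol too high. The path itself has a reaction energy of -88.7 kcal/mol in electronic energy between the minima at the two ends of the path at ωB97M-V/def2-TZVP//B3LYP-D3(BJ)/def2-SVP in the gas phase. The same path also has a reaction energy of -79.8 kcal/mol in electronic energy between the minima at the two ends of the path at B3LYP-D3(BJ)/def2-SVP in the gas phase.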